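The ring of atoms in which the bonds change, at the transition state of the reaction `Clc1ccc(/[CH:1]=[S+:2]/[O-:4])cc1.OC[C:7]#[CH:9]>>OC[C:7]1=[CH:9][C@H:1](c2ccc(Cl)cc2)[S:2][O:4]1`, has five members: C1, S2, O4, C7 and C9.

What does each molecule bring to that ring? The molecule `[O-:4]/[S+:2]=[CH:1]/c1ccc(Cl)cc1` brings a chain of three atoms, C1, S2 and O4. C1 carries one hydrogen and the chlorophenyl ring, and it is double-bonded to S2. S2 bears a formal positive charge, and O4, bound to S2, bears a formal negative charge. The molecule `[CH:9]#[C:7]CO` brings the two carbons of its triple bond, C9-C7. C9 is the terminal carbon and holds a hydrogen, while C7 carries the hydroxymethyl group.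

Which end of the chain meets which end of the triple bond? The product `OC[C:7]1=[CH:9][C@H:1](c2ccc(Cl)cc2)[S:2][O:4]1` answers this as drawn: C1 is bonded to C9, and O4 is bonded to C7. Two new bonds therefore form in the same step, C1-C9 and O4-C7. The hydroxymethyl group stands on the ring carbon bound to O4, and the chlorophenyl ring stands on C1, next to S2.

What becomes of the multiple bonds and the formal charges? C1-S2 drops to a single bond. C9-C7, a triple bond in the alkyne, is a double bond in the product. C1 now has four different neighbours, namely hydrogen, the chlorophenyl ring, S2 and C9, and it is drawn with a defined configuration. The product carries no formal charges. Its five-membered ring contains one sulfur, one oxygen and three carbons, and the hydroxyl group stands outside that ring.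

How high is the saddle point between these structures?

Energies are electronic, at B3LYP-D3(BJ)/def2-SVP; the barrier is counted from the complex of the two partners; each number in a solvent rests on single points at the gas-phase geometries and is set against the gas phase; 0.5 kcal/mol or less counts as about the same.

For this step the calculation gives a barrier of 15.6 kcal/mol in the gas phase.

Acetonitrile raises the barrier by 2.0 kcal/mol in the conductor-like model and raises it by 1.5 kcal/mol in SMD.

Toluene raises the barrier by 1.1 kcal/mol in the conductor-like model and raises it by 0.6 kcal/mol in SMD.

In the conductor-like model the barrier comes out 0.9 kcal/mol higher in acetonitrile than in toluene.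

The charges are IAO charges.

The labelled atoms are the carbon C1, the sulfur S2 and the oxygen O4 of the chain and the alkyne carbons C7 and C9; at them C1-C9 and O4-C7 form, C1-S2 drops to a single bond, and the triple bond C9-C7 becomes a double bond.

At the transition state the labelled atoms bear 0.33 e less charge, signs aside, than at the reactant end of the path.

Take 100 steps computed alike whose labelled atoms bear over 0.10 e less charge, signs aside, at the transition state: acetonitrile in the conductor-like model lowers the barrier in 31 of them, leaves it about the same in 35 and raises it in 34; this step is among the 34 with the higher barrier; in SMD acetonitrile raises this step's barrier.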